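In `CC[C@:5](C1CC1)([C:9](=[O:6])[O-:3])[N+:1](=[O:4])[O-:8]>>CC[C:5](C1CC1)=[N+:1]([O-:4])[O-:8].[C:9](=[O:6])=[O:3]` one bond has to break, C9-C5, and none is drawn as forming. The remaining changes are changes of bond type. O3-C9 rises to a double bond, C5-N1 rises to a double bond, and N1-O4 drops to a single bond. As drawn, from left to right, this step is a loss of carbon dioxide from a nitroacetate anion.

Read from the left, the reactant has C5 as a carbon with four different substituents: an ethyl group, a cyclopropyl ring, the carboxylate carbon C9 and the nitro nitrogen N1. Formal negative charges stand on O3 and O8, and a formal positive charge stands on N1. On the right, C5 carries three substituents, and the formal negative charges stand on O4 and O8.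

How high does the saddle point of this step lie? From which minimum does the count begin? And what becomes of the number when the energy on the same geometries is taken at other levels?

What follows is electronic energy at ωB97M-V/def2-TZVP on geometries from B3LYP-D3(BJ)/ma-def2-SVP (with p functions on hydrogen) in a conductor-like polarizable continuum model of water, with each barrier counted from the reactant at its lowest located minimum, wherever nothing else is named; the geometries were optimised in that medium too. In the calculation this step faces a 20.6 kcal/mol barrier in electronic energy above the reactant at its lowest located minimum at ωB97M-V/def2-TZVP//B3LYP-D3(BJ)/ma-def2-SVP (with p functions on hydrogen) in a conductor-like polarizable continuum model of water.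

The zero just named is one starting point. The path from the saddle point also ends, on its reactant side, at a minimum, and that minimum is a starting point of its own. From there the climb comes out as an 18.5 kcal/mol barrier in electronic energy above the minimum at the reactant end of the path at ωB97M-V/def2-TZVP//B3LYP-D3(BJ)/ma-def2-SVP (with p functions on hydrogen) in a conductor-like polarizable continuum model of water.

Next comes the question of the level, on one set of geometries, with five levels side by side. The barrier in electronic energy above the reactant at its lowest located minimum in a conductor-like polarizable continuum model of water, always with the saddle point and the minima on both sides as optimised at B3LYP-D3(BJ)/ma-def2-SVP (with p functions on hydrogen), comes to 15.3 kcal/mol at B3LYP-D3(BJ)/ma-def2-SVP (with p functions on hydrogen), 13.4 kcal/mol at B3LYP-D3(BJ)/def2-TZVP, 16.7 kcal/mol at PBE0-D3(BJ)/def2-TZVP, 18.7 kcal/mol at ωB97X-D/def2-TZVP and 20.6 kcal/mol at ωB97M-V/def2-TZVP.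

Where does the step lead? The products as drawn are `CC[C:5](C1CC1)=[N+:1]([O-:4])[O-:8]` and `[O:6]=[C:9]=[O:3]`. C9 now stands between O3 and O6, and C5 is joined to the ethyl group, the cyclopropyl ring and N1.

The path closes with a reaction energy that comes to 7.0 kcal/mol in electronic energy between the minima at the two ends of the path at B3LYP-D3(BJ)/ma-def2-SVP (with p functions on hydrogen) in a conductor-like polarizable continuum model of water. The calculation also reaches a reaction energy that comes to 9.8 kcal/mol in electronic energy between the minima at the two ends of the path at ωB97M-V/def2-TZVP//B3LYP-D3(BJ)/ma-def2-SVP (with p functions on hydrogen) in a conductor-like polarizable continuum model of water.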